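At the reactant end of the path nothing has started to change: each molecule still has the bonds it is drawn with. The reaction runs as `CO[B:3](OC)[CH2:8]/[CH:9]=[CH:4]\C.FC(F)[CH:6]=[O:2]>>CO[B:3](OC)[O:2][C@H:6](C(F)F)[C@@H:4](C)[CH:9]=[CH2:8]`. As drawn, from left to right, this step is an allylboration of an aldehyde.

Take the left side. The boron compound `CO[B:3](OC)[CH2:8]/[CH:9]=[CH:4]\C` has a chain of four carbons on boron. B3 has three bonds as drawn: one to each of two methoxy groups through oxygen, and one to the methylene carbon C8. C8 is joined to C9, C9 is double-bonded to C4, and C4 bears a methyl group and one hydrogen. The aldehyde `FC(F)[CH:6]=[O:2]` has its carbonyl carbon C6 double-bonded to O2, and C6 bears one hydrogen and a difluoromethyl group. The two fluorines therefore stand on the carbon right next to C6.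

Now the changes, read straight off the two sides of the drawing. Two bonds form and one breaks. C4-C6 forms, a new carbon-carbon bond between the alkene carbon with the methyl group and the carbonyl carbon with the difluoromethyl group. B3-O2 forms, a new bond between boron and the aldehyde oxygen. C8-B3 breaks, and the chain comes off boron at its methylene end. Three further bonds change order in the same step: C9-C8 rises to a double bond, C4-C9 drops to a single bond, and O2-C6 drops to a single bond.

The product `CO[B:3](OC)[O:2][C@H:6](C(F)F)[C@@H:4](C)[CH:9]=[CH2:8]` carries all of this. Boron now has three oxygens on it, the two methoxy groups and O2. O2 stands on C6, which still bears its hydrogen and its difluoromethyl group and is now joined to C4. C4 still bears its methyl group and hydrogen, and its remaining bond goes to C9, which is the inner carbon of a vinyl group ending in C8. C4 and C6 are both drawn as stereocentres. At the saddle point the reacting atoms form a chair ring of six atoms: B3, C8, C9, C4, C6 and O2.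

A bond's progress is the share made of its change in Wiberg bond order from end to end of the path; the energies, electronic, in the gas phase, at B3LYP-D3(BJ)/def2-SVP, count from the complex of the two partners. 8.1 kcal/mol up to the saddle point, -39.3 kcal/mol from end to end of the path. The saddle point in numbers: C4-C6 2.37 Å (bond order 0.22), B3-O2 1.74 Å (bond order 0.49) and C8-B3 1.68 Å (bond order 0.77). 27%: so far, on the mean, the three forming and breaking bonds have come at the saddle point; over 67 steps of the class, computed alike, the median is 38%, and the middle eight tenths run from 29% to 45%: this step lies under the lower end of that span. Up to a reaction energy of -36.4 kcal/mol, their median, these steps make up the more downhill half, with saddle points at a median of 34%; the other half at 43%: in this class the bonds have come less far at the saddle points of the more downhill steps; this step is of the more downhill half. Three classes computed alike, in the order of their median reaction energies, each with that median and with the median of how far the bonds have come at its saddle points: this step's own class, 67 steps: -36.4 kcal/mol, 38%; 415 steps of the kind a 1,3-dipolar cycloaddition of a nitrone to an alkene: -20.9 kcal/mol, 39%; 210 steps of the kind an electrocyclic ring opening of a cyclobutene: -9.5 kcal/mol, 45%.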